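What did the forecaster think on seeing the two structures? The forecaster thought of a skeletal rearrangement with ring closure, and it expected such a step to be costly.

What do the drawn structures show? The reactant is `[H]/[N:1]=[C:4](\O)C[C:6](=O)[NH2:3]` and the product is `O=[C:6]1C[C:4](O)([NH2:3])[NH:1]1`. In the reactant N3 is the amino nitrogen on the carbonyl carbon C6, and N1 is doubly bonded to C4, which also bears a hydroxyl group. A methylene carbon stands between C4 and C6. In the product N3 is attached to C4, and N1 is attached to C6, so that C6, the methylene carbon, C4 and N1 make a ring of four atoms. Two bonds form, C4-N3 and C6-N1. One bond breaks, C6-N3. In the product C4-N1 drops to a single bond. At the saddle point the four reacting atoms, N1, C4, N3 and C6, themselves make a ring of four.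

What would help the step, in the forecaster's view? The forecaster reasoned that C4 could accept N3 once that nitrogen gave up its conjugation with the carbonyl group. It reasoned that N1 could attack C6 as N3 departs, much like a substitution at an acyl carbon.

What would count against it? The forecaster argued that the conjugation at both carbons would be given up and that a ring of four atoms would be costly to build. The product should therefore lie above the reactant, and the transition state should look like the product. The forecaster concluded that the barrier would be very high. It expected both new bonds to be fairly well formed at a late transition state, with C6-N1 shorter than C4-N3.

What does the saddle point look like? The calculation gives lengths of 1.55 Å for C4-N3 and 2.26 Å for C6-N1 and 1.85 Å for C6-N3 at the transition state. On the two forming bonds: C6-N1 at the transition state, 2.26 Å, is longer than C4-N3, 1.55 Å.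

How far has each bond changed there? For what follows, bond orders are Wiberg bond orders in the IAO basis and charges are IAO charges, at B3LYP-D3(BJ)/def2-SVP on the data set's geometries. On the three bonds one by one: C4-N3 has made 78% of its change in bond order at the transition state, C6-N1 has made 24% of its change in bond order, and C6-N3 has made 60% of its change in bond order. Over these bonds, on average the three forming and breaking bonds stand at 54% of their change in bond order. The calculation also gives a C4-N1 bond order of 1.20 and a synchronicity of 0.73 at the transition state.

How high is the saddle point? On the convention of the energies: the level is B3LYP-D3/TZVP in the gas phase and the energies are given in electronic energy, unless something else is named; a barrier is counted from the reactant as the data set optimised it on its own. Bond orders and charges are ours, at B3LYP-D3(BJ)/def2-SVP on the geometries of the RGD1 data set; the energies are that set's own, at B3LYP-D3/TZVP; the set assigned the saddle point to this reaction with a trained classifier, and it reports no path followed from it at a DFT level. The calculation gives a barrier of 82.9 kcal/mol in electronic energy at B3LYP-D3/TZVP in the gas phase (above the reactant as the data set optimised it on its own). Between the two sides it gives a 21.0 kcal/mol reaction energy in electronic energy at B3LYP-D3/TZVP in the gas phase (between the molecules of the two sides, each as the data set optimised it on its own). For the way back it gives a 61.9 kcal/mol reverse barrier in electronic energy at B3LYP-D3/TZVP in the gas phase (above the product as the data set optimised it on its own).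

What became of the forecast, item by item? On the barrier: the blind forecast of 55.0 kcal/mol for the barrier in electronic energy at B3LYP-D3/TZVP in the gas phase (above the reactant as the data set optimised it on its own) was 27.9 kcal/mol too low. On the bond from the migrating nitrogen to C4: the blind forecast of 1.90 Å for C4-N3 at the transition state was 0.35 Å too long. On the bond that closes the ring: the forecast of 1.65 Å for C6-N1 was 0.61 Å too short. On the position of the saddle point: the blind forecast that the transition state would be late does not hold: the saddle point is central.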